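`N#C[C:2]1=[CH:6][CH2:4][S:10](=O)(=O)[CH2:8][CH:5]=[CH:3]1>>N#C/[C:2]([CH:6]=[CH2:4])=[CH:3]/[CH:5]=[CH2:8].O=[S:10]=O`

`C[C:2]1=[CH:6][CH2:4][S:10](=O)(=O)[CH2:8][CH:5]=[CH:3]1>>C/[C:2]([CH:6]=[CH2:4])=[CH:3]/[CH:5]=[CH2:8].O=[S:10]=O`

Each of the two reactions drawn here, read from left to right, is a cheletropic loss of sulfur dioxide from a 2,7-dihydrothiepine 1,1-dioxide to a hexa-1,3,5-triene whose middle double bond is cis along the chain.

The single change between the two structures is the group on C2: the cyano member carries a cyano group there, the methyl member a methyl group. The rest of the two drawings is identical. Each reactant is a seven-membered ring of six carbons and one sulfur, with S10 bearing two oxygens and flanked by the methylene carbons C4 and C8. Going round the ring from C4, the atoms run C6, C2, C3, C5, C8 and back to S10, with double bonds at C6-C2 and C3-C5. In both members, C4-S10 and C8-S10 break, and the carbon skeleton stays in one piece. C4-C6 rises to a double bond, C2-C3 rises to a double bond and C5-C8 rises to a double bond; C6-C2 drops to a single bond and C3-C5 drops to a single bond. The group sits on neither breaking bond: C6 lies between C2 and C4, while C3 and C5 lie between C2 and C8. C2 itself is an atom of two of the bonds that change between double and single. The products are sulfur dioxide, holding S10 and its two oxygens, and an open chain of six carbons running from C4 through C6, C2, C3 and C5 to C8, with the cyano or methyl group on C2.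

Gaps of 1.0 kcal/mol or less are left uncalled; either member's barrier starts from the reactant at its lowest located minimum; each structure is optimised at B3LYP-D3(BJ)/def2-SVP, and the harmonic frequencies are computed on it at the same level; all barriers here come from one level, B3LYP-D3(BJ)/def2-SVP, in the gas phase; zero-point-corrected means that the zero-point energy of the harmonic vibrations is added to the electronic energy.

In electronic energy the barrier is 20.1 kcal/mol for the cyano member and 21.3 kcal/mol for the methyl member; the cyano member's is the lower by 1.2 kcal/mol.

In the zero-point-corrected energy one finds a barrier of 17.3 kcal/mol for the cyano member and of 18.5 kcal/mol for the methyl member; between the two lies a gap of 1.2 kcal/mol, the cyano member being the lower.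

The cyano member's barrier moves by -2.8 kcal/mol from electronic energy to the zero-point-corrected energy, the methyl member's by -2.8 kcal/mol; the gap, the methyl member's barrier less the cyano member's, stays at +1.2 kcal/mol: unchanged to the tenth.

With 128 pairs of 92 reactions of this class counted, a gap moves by 0.1 kcal/mol in the median where a barrier moves by 2.8 kcal/mol (sizes alone), and by 0.2 kcal/mol or less in eight pairs of ten; 67 of the pairs have a gap that is called in electronic energy: in the zero-point-corrected energy the order is kept in 62 of these, turned round in none and too close to call in 5; this pair is among those counted.

When a further pair of the class is taken up, carry the gap over from electronic energy to the zero-point-corrected energy unchanged and allow 0.2 kcal/mol, which covers eight cases of ten; a barrier by itself moves by 2.8 kcal/mol in the median, at least twice as far as a gap (0.1 kcal/mol); these numbers are on the change of the kind of energy alone, not on how true the harmonic treatment is.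

The gap of this pair moves by 0.0 kcal/mol, which lies within the 0.2 kcal/mol that covers eight cases of ten; the pair's order holds: the cyano member has the lower barrier in electronic energy and in the zero-point-corrected energy.

How often such an estimate holds was counted on some computed cases of the class; for further cases it may hold less often.

Outside that comparison, on the same geometries, the more reliable ωB97M-V/def2-TZVP gives electronic barriers of 36.9 kcal/mol for the cyano member and 38.4 kcal/mol for the methyl member.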